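`[CH:5]#[N+:7][CH2-:4].O=C(C1CC1)[CH:2]=[CH2:9]`

You asked: when the group on the carbonyl carbon changes across these five ketones, what happens to the barrier of the ring closure, and what else changes from member to member?

Start with the bonds that have to be made and broken. C5-C9 forms, C4-C2 forms, C9-C2 drops to a single bond, and C5-N7 drops from a triple to a double bond. The labels mean the same atoms in all five members, so one drawing serves for all of them. Take the cyclopropyl member: `[CH:5]#[N+:7][CH2-:4].O=C(C1CC1)[CH:2]=[CH2:9]>>O=C(C1CC1)[C@@H:2]1[CH2:4][N:7]=[CH:5][CH2:9]1`. The three-atom partner is `[CH:5]#[N+:7][CH2-:4]`. C5 is the terminal carbon with one hydrogen, N7 carries the formal positive charge, and C4 is the methylene carbon with the formal negative charge. The other partner, `O=C(C1CC1)[CH:2]=[CH2:9]`, brings a carbon-carbon double bond. C2 is the carbon attached to the carbonyl group, and C9 is the terminal methylene carbon.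

The product as drawn, `O=C(C1CC1)[C@H:2]1[CH2:9][CH:5]=[N:7][CH2:4]1`, carries a five-membered ring with one nitrogen atom in it. Walk round that ring in the labels: C2, C4, N7, C5, C9 and back to C2. The ketone group stays on C2.

Now for what differs. All five members share the three-atom partner, and the variation sits entirely on the ketone. The varied group is bonded to the carbonyl carbon, and that carbonyl carbon stands between the group and C2. The group itself is bonded to neither of the two carbons of the double bond that reacts. Besides the cyclopropyl ketone, the partners are `C=CC(=O)C=C` for the vinyl member, `C=CC(=O)C(C)C` for the isopropyl member, `C=CC(=O)c1ccco1` for the 2-furyl member and `C=CC(=O)C(C)(C)C` for the tert-butyl member.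

These sort into two groups as drawn. Three members join the carbonyl carbon through a saturated carbon: cyclopropyl, isopropyl and tert-butyl. In the first two, that saturated carbon keeps one hydrogen. In the tert-butyl member it carries three methyl groups and no hydrogen. The other two members join the carbonyl carbon through a carbon of a double bond: vinyl and 2-furyl. The 2-furyl group is a five-membered ring, and its oxygen atom is bonded to the ring carbon that holds the carbonyl group. The vinyl member has a vinyl group on each side of its ketone. One of them supplies C2 and C9, and the other stays intact in the product, `C=CC(=O)[C@H]1CC=NC1`.

That leaves several open questions. How high is the barrier for each member? Does the reaction energy change along with it? How long are the two new bonds at the transition state, how much bonding has built up there, and how evenly is it shared between them?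

Before any energy comes in, the convention: energies are given in electronic energy at ωB97M-V/def2-TZVP//B3LYP-D3(BJ)/def2-SVP in the gas phase, unless something else is named, and a barrier is counted from the separated molecules.

Begin with a pair that sets a saturated group beside an unsaturated one: the barrier in electronic energy above the separated molecules at ωB97M-V/def2-TZVP//B3LYP-D3(BJ)/def2-SVP in the gas phase for the cyclopropyl member, -1.1 kcal/mol, and that for the vinyl member, -1.6 kcal/mol, are about the same. Next comes the isopropyl ketone, with a barrier for the isopropyl member of -0.8 kcal/mol in electronic energy above the separated molecules at ωB97M-V/def2-TZVP//B3LYP-D3(BJ)/def2-SVP in the gas phase. For the last two ketones, the barrier in electronic energy above the separated molecules at ωB97M-V/def2-TZVP//B3LYP-D3(BJ)/def2-SVP in the gas phase for the tert-butyl member, -0.2 kcal/mol, is higher than that for the 2-furyl member, -1.5 kcal/mol. The five values cover a range of 1.4 kcal/mol between the lowest and the highest value of the barrier in electronic energy above the separated molecules at ωB97M-V/def2-TZVP//B3LYP-D3(BJ)/def2-SVP in the gas phase in the series.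

Now take the other quantities one at a time, beginning with the energy of the whole change from the two partners to the ring product. For these five reactions, in rising order of the reaction energy in electronic energy between the separate, relaxed molecules of the two sides at ωB97M-V/def2-TZVP//B3LYP-D3(BJ)/def2-SVP in the gas phase: the 2-furyl member, -77.1 kcal/mol, and the cyclopropyl member, -77.1 kcal/mol, and the tert-butyl member, -76.8 kcal/mol, and the vinyl member, -76.7 kcal/mol, and the isopropyl member, -76.6 kcal/mol, about the same.

Next comes the geometry of the saddle point. How long are the two new bonds there? The optimised structures have C5-C9 at 2.32 Å and C4-C2 at 2.77 Å at the transition state of the 2-furyl member, C5-C9 at 2.32 Å and C4-C2 at 2.78 Å at the transition state of the cyclopropyl member and C5-C9 at 2.32 Å and C4-C2 at 2.79 Å at the transition state of the isopropyl member. The remaining two members have C5-C9 at 2.32 Å and C4-C2 at 2.82 Å at the transition state of the vinyl member and C5-C9 at 2.31 Å and C4-C2 at 2.84 Å at the transition state of the tert-butyl member.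

A distance alone leaves open how much bonding exists at that point, so turn to bond orders. Here, by bond order is meant the Wiberg bond order in the IAO basis, at B3LYP-D3(BJ)/def2-SVP. As for the place of the saddle point on the path, the transition state is early in all five members. In the unsaturated pair, the two forming bonds have made 16% of their change in bond order on average at the transition state of the vinyl member, and the two forming bonds have made 17% of their change in bond order on average at the transition state of the 2-furyl member. For the saturated three, the two forming bonds have made 17% of their change in bond order on average at the transition state of the cyclopropyl member, the two forming bonds have made 17% of their change in bond order on average at the transition state of the isopropyl member, and the two forming bonds have made 18% of their change in bond order on average at the transition state of the tert-butyl member.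

The final question is how evenly the two new bonds share that change. On this count the calculation finds a synchronicity of 0.64 at the transition state of the vinyl member, a synchronicity of 0.65 at the transition state of the tert-butyl member and a synchronicity of 0.67 at the transition state of the 2-furyl member. The remaining pair has a synchronicity of 0.68 at the transition state of the isopropyl member and a synchronicity of 0.68 at the transition state of the cyclopropyl member.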